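In the forecaster's view, the first thing to read from `CO[c:5]1o[cH:4][cH:8][cH:1]1.C/[N:7]=[CH:3]/C1OCCO1>>CO[C@:5]12O[C@H:4]([CH:8]=[CH:1]1)[C@H:3](C1OCCO1)[N:7]2C` was a methoxy group on C5 that should push electron density through the ring toward C4. The step drawn here, read from left to right, is a hetero-Diels-Alder reaction of a diene with a heterodienophile. Partner A is `CO[c:5]1[cH:1][cH:8][cH:4]o1`, which bears C1, C4, C5 and C8, and partner B is `C/[N:7]=[CH:3]/C1OCCO1`, which bears C3 and N7.

What has to change? The drawn product settles that. Two bonds form, C4-C3 and C5-N7. C3-N7 drops to a single bond, C8-C1 rises to a double bond, and C4-C8 and C1-C5 each drop to a single bond. The ring oxygen stays bonded to C4 and C5, so it ends up as a one-atom bridge across a new six-membered ring of C4, C3, N7, C5, C1 and C8. The methoxy group stays on C5, the methyl group stays on N7, and the five-membered ring with its two oxygens stays on C3.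

How tight should each new bond be at the transition state? The forecaster reasoned that C3 was the electrophilic end of the imine. It reasoned that N7 carried the lone pair and the methyl group and was a poor electrophile. The natural pairing would then be C4 with C3, and that contact should be the tight one. The forecaster thought C5-N7 would stay loose because a donor-bearing carbon would meet a nitrogen of that kind.

How high should the barrier be? The forecaster reasoned that the imine carried no acid and no withdrawing group on nitrogen. It argued that the ring would have to give up its own stabilisation on the way to the bridged product. The forecaster judged the acetal group to be only weakly withdrawing. The reaction should then be sluggish even with the methoxy group helping.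

What should the transition state look like as a whole? The forecaster judged that one fairly advanced bond beside one loose bond would make it central on the overall coordinate.

How high is the climb in the calculation? Energies are given in electronic energy at ωB97M-V/def2-TZVP//B3LYP-D3(BJ)/def2-SVP in the gas phase and a barrier is counted from the separated molecules, unless something else is named. The saddle point has a single imaginary frequency of 417i cm-1. A first figure for this climb is a barrier of 18.0 kcal/mol in electronic energy above the separated molecules at B3LYP-D3(BJ)/def2-SVP in the gas phase. A second figure, on the convention just stated, is a barrier of 23.1 kcal/mol in electronic energy above the separated molecules at ωB97M-V/def2-TZVP//B3LYP-D3(BJ)/def2-SVP in the gas phase. The blind forecast of 27.0 kcal/mol for the barrier in electronic energy above the separated molecules at ωB97M-V/def2-TZVP//B3LYP-D3(BJ)/def2-SVP in the gas phase proved 3.9 kcal/mol too high.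

And the reaction as a whole? The step closes with a reaction energy of -10.3 kcal/mol in electronic energy between the separate, relaxed molecules of the two sides at ωB97M-V/def2-TZVP//B3LYP-D3(BJ)/def2-SVP in the gas phase.

What is the climb made of? Each partner has to take on its transition-state shape, and that has a price. The electronic distortion energy of partner B at B3LYP-D3(BJ)/def2-SVP in the gas phase, 22.0 kcal/mol, is smaller than that of partner A, 23.7 kcal/mol. Against this price stands an electronic interaction energy of -27.6 kcal/mol between the two distorted partners at the transition state at B3LYP-D3(BJ)/def2-SVP in the gas phase.

Which pair of frontier orbitals lies closer in energy, and which way does charge go? The gap from the HOMO of partner B to the LUMO of partner A at B3LYP-D3(BJ)/def2-SVP, 7.4 eV, is larger than the gap from the HOMO of partner A to the LUMO of partner B at B3LYP-D3(BJ)/def2-SVP, 5.2 eV. The bond orders are of Wiberg's kind, in the IAO basis and the charges are IAO charges, at B3LYP-D3(BJ)/def2-SVP. Partner A has given up 0.27 e of charge at the transition state, and partner B has taken up 0.27 e of charge at the transition state.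

How long are the new bonds at the saddle point? The optimised structure has C4-C3 at 1.85 Å at the transition state. The forecast of 2.05 Å for C4-C3 proved 0.20 Å too long. On the nitrogen side the calculation places C5-N7 at 2.31 Å. The forecast of 2.45 Å for C5-N7 proved 0.14 Å too long, which counts as a hit.

How far have the bonds come? The two new contacts compare directly: the bond order of C4-C3 at the transition state, 0.59, is larger than that of C5-N7, 0.26. Beside them stand a bond order of 1.36 for C3-N7 at the transition state and a bond order of 1.57 for C8-C1. C4-C3 stands at 63% of its change in bond order, and C5-N7 stands at 29% of its change in bond order. Along the path the bonds change in one stage. On average the two forming bonds stand at 46% of their change in bond order at the transition state. The blind forecast that the transition state would be central holds: the saddle point is central.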